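`[Pd+:3]<-1<-2(<-[P:2](C)(C)c3ccccc3[P:6]1(C)C)(<-[CH2:1]=[CH2:5]2)[c:4]1ccc2C(N(C(c2c1Cl)=O)CCCn1cncn1)=O`

The organic partner in your question is a chlorinated phthalimide, bound to Pd3 as an aryl group through C4. The chlorine sits on the ring carbon next to C4, and the imide nitrogen carries a propyl chain ending in a triazole ring. Beside this aryl group on the metal sits ethene, held side-on through C1 and C5. Here is the step: `[Pd+:3]<-1<-2(<-[P:2](C)(C)c3ccccc3[P:6]1(C)C)(<-[CH2:1]=[CH2:5]2)[c:4]1ccc2C(N(C(c2c1Cl)=O)CCCn1cncn1)=O>>[Pd+:3]<-12<-3(<-[P:2](C)(c4ccccc4[P:6]1(C)C)C)<-[c:4]1([CH2:1][CH2:5]2)c(Cl)c2c(C(N(CCCn4cncn4)C2=O)=O)c[cH]31`. The step is an insertion of an alkene into a bond between cationic palladium and an aryl carbon. The ligands of Pd3 at the start include bis(dimethylphosphino)benzene, a chelate bonded through P2 and P6. Structures and energies are those of a neural network potential, OrbMol v2. Which atoms take part? In the drawing C4-C1 forms while Pd3-C1 breaks, Pd3-C4 loosens and C5-C1 drops from a double to a single bond. In the end drawing, C4 carries C1, C1 carries C5, and C5 is bonded to Pd3.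

Now for what the drawing leaves open. Which atoms lie opposite each other on the metal? On Pd3, C4 lies opposite P2 at the start and C5 opposite P6 at the end, and no rearranged form was computed. Does the alkene have to turn before it can insert? The alkene starts in the plane of the other ligands, so no turn from an upright form is in the barrier. Where does the aryl ring finish? The ring that moved stays on Pd3 at the end, side-on through C4 and its neighbour.

Then the shape at the three points. How far apart are the joining carbons? C4-C1 passes from 2.71 Å before the step to 1.98 Å at the transition state and to 1.52 Å after the step. What happens on the metal meanwhile? Pd3-C4 is 2.07 Å before the step and 2.16 Å at the saddle point. Pd3-C1 passes from 2.34 Å before the step to 2.33 Å in the transition structure and to 2.72 Å after the step. As for the ethene carbons, Pd3-C5 runs from 2.10 Å in the transition structure to 2.06 Å after the step, and C5-C1 goes from 1.36 Å through 1.43 Å at the saddle point to 1.53 Å. On the chelate, Pd3-P2 is 2.33 Å before the step, 2.26 Å in the transition structure and 2.22 Å after the step, and before the step Pd3-P6 is 2.26 Å, at the transition state 2.30 Å, after the step 2.35 Å.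

Last come the energies. OrbMol v2 aims to copy ωB97M-V/def2-TZVPD; a small network trained at that level on similar steps corrected its electronic energies. The whole is a singly charged cation, taken without a counterion. The scale is gas-phase electronic energy, from the starting minimum. The step faces a barrier of 12.6 kcal/mol. The barrier comes from a single starting conformer. Counted from the start, the final form is 5.8 kcal/mol lower, and the final form has 18.4 kcal/mol for the reverse step. The other steps of the cycle were not computed.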